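I begin where the forecaster began, with the structures: `C1[C@@H]([N:7]([C@]2(c3c(c4c(cccc4)[nH]3)C1)C(Nc1ccc(cc21)Br)=O)CCC[CH2:3][Br:1])C>>c12c(cccc2)c2CC[C@@H]([N+:7]3([C@]4(c2[nH]1)C(Nc1ccc(cc41)Br)=O)[CH2:3]CCC3)C.[Br-:1]`.

What happens here is a displacement of bromide by an amine of the same chain, which closes a ring.

The forecaster thought that charge would be the main issue. It reasoned that a neutral molecule would separate into a cation and an anion. It argued that in the gas phase only the molecule itself could stabilize the developing ions. The forecaster judged this the main source of the barrier.

Next, the ring closure. The forecaster thought that the closure should help. It reasoned that the tether would keep the nucleophile close and that few rotors would freeze. It expected the short tether to bend the alignment of N7, C3 and Br1 somewhat away from linear.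

Then N7 itself. The forecaster reasoned that N7 would be hard to reach next to the spiro carbon and the methyl-bearing ring carbon. It expected that neighbourhood to add to the barrier. It thought the nearby amide ring would make the lone pair slightly less basic. It allowed that bromide might find the amide or indole hydrogen and ease the ion pair. It concluded that the barrier should be lower than for a bimolecular case.

Now the two bonds. The forecaster reasoned that charge separation would demand a late transition state. It expected C3-Br1 to be strongly stretched. It expected N7-C3 to be fairly advanced, and it thought the ring would restrict the approach.

I turn to the calculation. The scale is gas-phase free energy (low modes after Grimme, at 298 K and 1 atm), from the minimum on the reactant side. Both geometries and energies stem from OrbMol v2 (a neural network potential).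

I ask how high the step stands. The calculation reports a barrier that comes to 30.3 kcal/mol. The blind forecast of 24.0 kcal/mol for the barrier lies 6.3 kcal/mol under the calculated value. The path started from a single starting conformer.

And the balance of the step? I note a 9.6 kcal/mol reaction energy from one end of the path to the other, with the products together as an ion pair.

Now the bonds. The Wiberg bond orders stem from GFN2-xTB. At the saddle point I read a bond order of 0.37 for N7-C3 at the transition state, beside a bond order of 0.51 for C3-Br1.

I take the forming bond next. I set down N7-C3 measuring 2.00 Å in the transition state. The guess of 2.05 Å for N7-C3 is 0.05 Å longer than the calculated value. For comparison I write N7-C3 measuring 1.53 Å at the path's product end.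

That leaves the carbon-bromine bond. I write C3-Br1 measuring 1.95 Å at the path's start. Beside it stands C3-Br1 measuring 2.54 Å in the transition state. The forecast of 2.60 Å for C3-Br1 is 0.06 Å longer than the calculated value. The potential was fitted to ωB97M-V in def2-TZVPD. The reaction energy is uphill only because nothing solvates the ions in the gas phase: in a polar solvent such a ring closure runs downhill, to the ammonium salt.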